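Start where nothing has happened yet, and ask only what the drawings allow. One partner is `[CH2:6]=[O+:2][O-:9]`, a chain of three heavy atoms: a methylene carbon C6, a central oxygen O2 that carries the formal positive charge, and a terminal oxygen O9 that carries the negative one. The other partner is `O=C1CCC[CH:3]=[C:7]1F`, a six-membered ring with a ketone group; next to the carbonyl carbon stands C7, which bears the fluorine and is doubly bonded to C3. The product is `O=C1CCC[C@@H:3]2[CH2:6][O:2][O:9][C@:7]12F`.

What has to change to get from the one drawing to the other? C6-C3 forms. O9-C7 forms. C6-O2 drops to a single bond, and C3-C7 drops to a single bond. C6, O2 and O9 are joined in a chain, and C3 and C7 are neighbours, so a new five-membered ring closes and shares one edge with the carbocycle. The calculation finds the exo shape for the transition state.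

The drawings leave several things open. Do the two new bonds change as one event or as two? Does one of them go ahead of the other? Where on the path does the energy peak, and how high?

Before any number can be read, the conventions have to be known. On energies: unless something else is named, an energy here is an electronic energy at B3LYP-D3(BJ)/def2-SVP in the gas phase, and a barrier is counted from the complex of the two partners. On the bonds: bond orders are Wiberg bond orders in the IAO basis and charges are IAO charges.

Now to the reactant end. What needs looking at there is the pair of gaps between the ends of the three-atom chain and the two alkene carbons: at 2% of the stretch of the path in which the bonds change the electronic energy at B3LYP-D3(BJ)/def2-SVP in the gas phase is 0.7 kcal/mol above the complex of the two partners, with C6-C3 at 2.70 Å (bond order 0.10), O9-C7 at 2.64 Å (0.06).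

The next thing to know is where the summit stands. The computed path settles that: the transition state lies at 25% of the stretch of the path in which the bonds change. How high is it? The climb comes out as a 1.6 kcal/mol barrier in electronic energy above the complex of the two partners at B3LYP-D3(BJ)/def2-SVP in the gas phase. A sceptic asks whether a second method on the same geometry says something else, and it returns a 2.9 kcal/mol barrier in electronic energy above the complex of the two partners at ωB97M-V/def2-TZVP//B3LYP-D3(BJ)/def2-SVP in the gas phase.

Beyond the summit, the same two gaps are what to watch, now near the product end of the stretch. There, at 76% of the stretch of the path in which the bonds change the electronic energy at B3LYP-D3(BJ)/def2-SVP in the gas phase is 28.5 kcal/mol below the complex of the two partners, with C6-C3 at 1.64 Å (bond order 0.90), O9-C7 at 1.89 Å (0.65).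

That leaves the two questions on sequence. As for the number of events, along the path the bonds change in one stage. Within it each bond has its own midpoint. For the carbon-carbon bond, C6-C3 reaches half of its change at 43% of the stretch of the path in which the bonds change. For the carbon-oxygen bond, O9-C7 reaches half of its change at 63% of that stretch. As for the sequence, along the path C6-C3 changes before O9-C7.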